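`C[CH2:2][CH2:6][O:4][CH:8]=[O:1]>>C[CH:2]=[CH2:6].[O:4]=[CH:8][OH:1]`

`CO[CH2:2][CH2:6][O:4][CH:8]=[O:1]>>CO[CH:2]=[CH2:6].[O:4]=[CH:8][OH:1]`

The two reactions shown share their class: either one, taken from left to right as drawn, is an ester pyrolysis (syn elimination of an acid from a carboxylic or carbonic ester).

The single change between the two structures is one group: the propyl member has a methyl group where the 2-methoxyethyl member has a methoxy group. Each left-hand side is one molecule, a formate ester whose chain links C2 through C6 to O4, with O4 bonded to C8 and C8 doubly bonded to O1. Each right-hand side is two molecules, formic acid and an alkene. The H2-O1 bond is new on the right-hand side, and C2-C6 rises to a double bond. O4-C8 rises to a double bond, and C8-O1 drops to a single bond. H2-C2 and C6-O4 are gone. The changed group stands on C2, an atom whose bonds change, on both sides: on a saturated carbon on the left, on a carbon of the alkene double bond on the right.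

The same structures, optimised at B3LYP-D3(BJ)/def2-SVP, are used for both kinds of energy, and the harmonic frequencies come from that level; a difference of 1.0 kcal/mol or less is too close to call; above that, the lower reaction energy is the more negative or less positive one; the reaction energies compared come from the single level B3LYP-D3(BJ)/def2-SVP, for the gas phase; a reaction energy is, for both members, the difference between the separate, relaxed molecules of the two sides, left-hand side subtracted from right-hand side; the zero-point-corrected energy of a molecule is its electronic energy together with what its harmonic vibrations hold at absolute zero. In electronic energy the reaction energy of the propyl member is 20.2 kcal/mol and that of the 2-methoxyethyl member 14.6 kcal/mol, so that the 2-methoxyethyl member lies 5.6 kcal/mol lower. The propyl member's reaction energy in the zero-point-corrected energy amounts to 16.5 kcal/mol, the 2-methoxyethyl member's to 11.4 kcal/mol; the difference comes to 5.1 kcal/mol, and the lower value belongs to the 2-methoxyethyl member. Subtracting the propyl member's reaction energy from the 2-methoxyethyl member's gives the energy of a formal exchange: the 2-methoxyethyl member's reaction forwards, the propyl member's backwards. Between electronic energy and the zero-point-corrected energy the shifts in reaction energy are -3.7 kcal/mol for the propyl member, -3.2 kcal/mol for the 2-methoxyethyl member; the difference reads -5.6 kcal/mol in electronic energy and -5.1 kcal/mol in the zero-point-corrected energy and so changes by 0.5 kcal/mol. The count for this class covers 156 pairs built from 168 reactions: 0.2 kcal/mol is the median size of a difference's change, 3.0 kcal/mol that of a reaction energy's shift; in eight pairs out of ten the change is 0.4 kcal/mol or less; ranking is possible in electronic energy for 87 pairs: in the zero-point-corrected energy the ranking comes out the same in 84, opposite in none, too close to call in 3; this pair was itself counted. If a further pair from the class is to be judged, the difference in electronic energy serves as the estimate in the zero-point-corrected energy, to within 0.4 kcal/mol eight times out of ten; the lower member stays the lower in 84 of 87 pairs that can be ranked; single reaction energies are shifted at least twice as much, 3.0 kcal/mol against 0.2 kcal/mol in the median; the accuracy of the harmonic treatment is not what these counts test. This pair's own difference changes by 0.5 kcal/mol between the two settings, outside the rule's 0.4 kcal/mol; and the 2-methoxyethyl member keeps the lower reaction energy from electronic energy to the zero-point-corrected energy.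

How often such an estimate holds was counted on some computed cases of the class; for further cases it may hold less often.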